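`C/[N:8]=[N+:2](\C)[N-:1]C1CCC1.FC(F)(F)[C:4]#[CH:6]`

How does this azimine take up the alkyne, and how high is the climb?

Two bonds have to be made, N8-C6 and N1-C4, and you can read them off the labelled step `C/[N:8]=[N+:2](\C)[N-:1]C1CCC1.FC(F)(F)[C:4]#[CH:6]>>C[N:8]1[N:2](C)[N:1](C2CCC2)[C:4](C(F)(F)F)=[CH:6]1`. As drawn, from left to right, this step is a 1,3-dipolar cycloaddition of an azimine to an alkyne.

Take the left side. The chain N8, N2, N1 holds three nitrogens. N8 sits at one end, carries a methyl group and is drawn with a double bond to N2. N2 stands in the middle, carries the second methyl group and bears the formal plus charge. N1 sits at the other end, carries a ring of four carbons and bears the formal minus charge. In the other molecule, C4 carries the trifluoromethyl group, C6 carries the one hydrogen, and a triple bond joins them.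

Now the right side. The end with the methyl group, N8, is bound to the carbon with the hydrogen, C6. The end with the ring of four carbons, N1, is bound to the carbon with the trifluoromethyl group, C4. N8, N2, N1, C4 and C6 now make up a ring of five atoms. N8-N2 drops to a single bond, C6-C4 is drawn as a double bond, and N2-N1 is drawn single on both sides. The formal charges are gone, and each of the three nitrogens carries three single bonds. The methyl groups, the ring of four carbons, the trifluoromethyl group and the hydrogen stay on the atoms that carried them.

A note on what comes next: barriers are counted from the complex of the two partners; unless something else is named they are given in electronic energy, in the gas phase, at B3LYP-D3(BJ)/def2-SVP, and bond orders are Wiberg bond orders in the IAO basis.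

Look at the two pairs N8 with C6 and N1 with C4 along the path: at 24% of the stretch of the path in which the bonds change the electronic energy at B3LYP-D3(BJ)/def2-SVP in the gas phase is 12.0 kcal/mol above the complex of the two partners, with N8-C6 at 2.29 Å (bond order 0.19), N1-C4 at 2.47 Å (0.13).

Where does the transition state lie? The transition state comes at 43% of the stretch of the path in which the bonds change. Judged by how far the bond changes have come, the transition state is early.

How high does it stand? The calculation finds a barrier in electronic energy above the complex of the two partners at B3LYP-D3(BJ)/def2-SVP in the gas phase that comes to 14.9 kcal/mol. Beside it stands a barrier in electronic energy above the complex of the two partners at ωB97M-V/def2-TZVP//B3LYP-D3(BJ)/def2-SVP in the gas phase that comes to 17.2 kcal/mol.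

Now the pairs N8 with C6 and N1 with C4 once more: at 96% of the stretch of the path in which the bonds change the electronic energy at B3LYP-D3(BJ)/def2-SVP in the gas phase is 27.7 kcal/mol below the complex of the two partners, with N8-C6 at 1.43 Å (bond order 1.11), N1-C4 at 1.66 Å (0.88). At 96% of that stretch the path is not yet at its end: the energy there lies 26.0 kcal/mol above the minimum at the product end of the path. The calculation gives a reaction energy in electronic energy between the minima at the two ends of the path at B3LYP-D3(BJ)/def2-SVP in the gas phase that comes to -53.7 kcal/mol.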